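Two bonds have to be made in `COC(=O)[CH:3]=[N+:9]=[N-:1].COC(OC)[C:2]#[C:5]C>>COC(=O)[C@H:3]1[N:9]=[N:1][C:5](C)=[C:2]1C(OC)OC`: C3-C2 and N1-C5. No atom leaves. What gets given up is multiple bonding: C3-N9 drops to a single bond, and C2-C5, drawn triple on the left, is drawn double on the right. As drawn, from left to right, this step is a 1,3-dipolar cycloaddition of a diazo compound to an alkyne.

Read the two partners as a bench chemist reads them. C3 carries the ester group and one hydrogen, N9 has the formal plus charge and N1 the formal minus charge. C2 carries the dimethoxymethyl group and C5 the methyl group. C3 joins C2 and N1 joins C5, so C3, N9, N1, C5 and C2 close up into a five-membered ring, and the product is drawn with no formal charges.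

The saddle point and the minima on both sides were optimised at B3LYP-D3(BJ)/def2-SVP. At the saddle point the reacting atoms form a ring of five atoms, and the carbonyl group on C3 is s-trans, its oxygen on the side of its bond to C3 away from the double bond C3-N9. Every other level here is a single point on those structures.

Anyone planning this reaction has two plain questions. How high is the barrier, and how much energy does the step give out? A third comes straight behind them: how far do those numbers differ from level to level?

The setting, unless another is named: electronic energy, B3LYP-D3(BJ)/def2-SVP, the gas phase, with a barrier measured from the separated molecules. The geometry's own level puts in a barrier of 10.1 kcal/mol at B3LYP-D3(BJ)/def2-SVP in the gas phase, in electronic energy, above the separated molecules. For the whole step it has a -51.6 kcal/mol reaction energy at B3LYP-D3(BJ)/def2-SVP in the gas phase, in electronic energy, between the separate, relaxed molecules of the two sides.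

First among the others comes a barrier of 19.3 kcal/mol at B3LYP/def2-SVP//B3LYP-D3(BJ)/def2-SVP in the gas phase, in electronic energy, above the separated molecules. Its counterpart for the whole step is a -42.2 kcal/mol reaction energy at B3LYP/def2-SVP//B3LYP-D3(BJ)/def2-SVP in the gas phase, in electronic energy, between the separate, relaxed molecules of the two sides. At B3LYP-D3(BJ)/def2-SVP, in electronic energy, the D3(BJ) dispersion term lowers the barrier, counted from the separated molecules, by 9.2 kcal/mol.

Another basis set brings a barrier of 14.9 kcal/mol at B3LYP-D3(BJ)/def2-TZVP//B3LYP-D3(BJ)/def2-SVP in the gas phase, in electronic energy, above the separated molecules. Beside it stands a -44.3 kcal/mol reaction energy at B3LYP-D3(BJ)/def2-TZVP//B3LYP-D3(BJ)/def2-SVP in the gas phase, in electronic energy, between the separate, relaxed molecules of the two sides. Set against B3LYP-D3(BJ)/def2-SVP, B3LYP-D3(BJ)/def2-TZVP//B3LYP-D3(BJ)/def2-SVP raises the barrier, counted from the separated molecules, by 4.8 kcal/mol; both barriers are in electronic energy in the gas phase.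

A different functional on the geometry's own basis set brings a barrier of 13.9 kcal/mol at ωB97X-D/def2-SVP//B3LYP-D3(BJ)/def2-SVP in the gas phase, in electronic energy, above the separated molecules. The step as a whole comes to a -57.7 kcal/mol reaction energy at ωB97X-D/def2-SVP//B3LYP-D3(BJ)/def2-SVP in the gas phase, in electronic energy, between the separate, relaxed molecules of the two sides. Set against B3LYP-D3(BJ)/def2-SVP, ωB97X-D/def2-SVP//B3LYP-D3(BJ)/def2-SVP raises the barrier, counted from the separated molecules, by 3.8 kcal/mol; both barriers are in electronic energy in the gas phase.

That same functional with another basis set brings a barrier of 16.2 kcal/mol at ωB97X-D/6-311+G(d,p)//B3LYP-D3(BJ)/def2-SVP in the gas phase, in electronic energy, above the separated molecules. The two sides of the reaction stand apart by a -53.6 kcal/mol reaction energy at ωB97X-D/6-311+G(d,p)//B3LYP-D3(BJ)/def2-SVP in the gas phase, in electronic energy, between the separate, relaxed molecules of the two sides. Set against B3LYP-D3(BJ)/def2-SVP, ωB97X-D/6-311+G(d,p)//B3LYP-D3(BJ)/def2-SVP raises the barrier, counted from the separated molecules, by 6.1 kcal/mol; both barriers are in electronic energy in the gas phase.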